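How high is the barrier for `C/[CH:7]=[CH:6]\[CH:5]=[CH2:3].FC(F)[CH:4]=[O:2]>>C[C@H:7]1[CH:6]=[CH:5][CH2:3][C@@H:4](C(F)F)[O:2]1`, and how far does that number differ from one level of theory to another?

Let us start with the bonds, because everything else hangs on them. C3-C4 forms between the methylene end of the diene and the carbonyl carbon. C7-O2 forms between the other end of the diene, the carbon with the methyl group, and the carbonyl oxygen. Three drawn double bonds are also involved: C4-O2 drops to a single bond, C3-C5 drops to a single bond, and C6-C7 drops to a single bond. Meanwhile C5-C6 rises to a double bond. The product as drawn has a six-membered ring of O2, C7, C6, C5, C3 and C4, with the methyl group on C7 and the difluoromethyl group on C4.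

The step drawn here, read from left to right, is a hetero-Diels-Alder reaction of a diene with a heterodienophile.

At the saddle point the reacting atoms form a ring of six atoms, and its shape is exo, with difluoromethyl as the reference group. That saddle point and the minima on both sides were optimised at B3LYP-D3(BJ)/def2-SVP. Every other level here is a single point on those geometries.

Two questions are open now. What does moving from the geometry's own level to each of the others do to the barrier? And what barrier does each level then give?

The level is B3LYP-D3(BJ)/def2-SVP in the gas phase, the energies are given in electronic energy and a barrier is counted from the separated molecules, unless something else is named.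

Take the shifts one at a time, beginning with a different basis set and a functional without the dispersion term in its name. Set against B3LYP-D3(BJ)/def2-SVP, B3LYP/6-31G(d)//B3LYP-D3(BJ)/def2-SVP raises the barrier, counted from the separated molecules, by 7.1 kcal/mol; both barriers are in electronic energy in the gas phase.

The next single point keeps that basis set and changes the functional: set against B3LYP-D3(BJ)/def2-SVP, M06-2X/6-31G(d)//B3LYP-D3(BJ)/def2-SVP raises the barrier, counted from the separated molecules, by 1.7 kcal/mol; both barriers are in electronic energy in the gas phase.

With that functional in place, the basis set is the next thing to change: set against B3LYP-D3(BJ)/def2-SVP, M06-2X/def2-TZVP//B3LYP-D3(BJ)/def2-SVP raises the barrier, counted from the separated molecules, by 6.6 kcal/mol; both barriers are in electronic energy in the gas phase.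

The remaining single point brings in another functional on the basis set of the geometry's own level: set against B3LYP-D3(BJ)/def2-SVP, PBE0-D3(BJ)/def2-SVP//B3LYP-D3(BJ)/def2-SVP lowers the barrier, counted from the separated molecules, by 1.5 kcal/mol; both barriers are in electronic energy in the gas phase.

Now for the barriers themselves, in that same order of levels. With the saddle point and the minima on both sides kept as optimised at B3LYP-D3(BJ)/def2-SVP, the barrier in electronic energy above the separated molecules in the gas phase comes to 15.0 kcal/mol at B3LYP-D3(BJ)/def2-SVP, 22.1 kcal/mol at B3LYP/6-31G(d), 16.7 kcal/mol at M06-2X/6-31G(d), 21.6 kcal/mol at M06-2X/def2-TZVP and 13.5 kcal/mol at PBE0-D3(BJ)/def2-SVP.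

One question remains, and it concerns the step as a whole, from the two separate reactants to the ring product: what energy does it release or cost? The calculation arrives at a -35.6 kcal/mol reaction energy at B3LYP-D3(BJ)/def2-SVP in the gas phase, in electronic energy, between the separate, relaxed molecules of the two sides. In the same order of levels as before, the next values are a -29.7 kcal/mol reaction energy at B3LYP/6-31G(d)//B3LYP-D3(BJ)/def2-SVP in the gas phase, in electronic energy, between the separate, relaxed molecules of the two sides and a -43.2 kcal/mol reaction energy at M06-2X/6-31G(d)//B3LYP-D3(BJ)/def2-SVP in the gas phase, in electronic energy, between the separate, relaxed molecules of the two sides. The remaining two values are a -37.1 kcal/mol reaction energy at M06-2X/def2-TZVP//B3LYP-D3(BJ)/def2-SVP in the gas phase, in electronic energy, between the separate, relaxed molecules of the two sides and a -44.2 kcal/mol reaction energy at PBE0-D3(BJ)/def2-SVP//B3LYP-D3(BJ)/def2-SVP in the gas phase, in electronic energy, between the separate, relaxed molecules of the two sides.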